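The bonds to make in `[CH2:9]=[O+:1][O-:2].O=C1CCC[CH:8]=[C:6]1Cl>>O=C1CCC[C@@H:8]2[O:2][O:1][CH2:9][C@:6]12Cl` are C9-C6 and O2-C8, and nothing is cut outright: C9-O1 drops to a single bond and C6-C8 drops to a single bond. A synthetic chemist reads a scheme by the atoms that end up joined, so take the partners in turn. One partner, `[CH2:9]=[O+:1][O-:2]`, is a carbonyl oxide: three atoms in a row, with a methylene end C9, a central oxygen O1 bearing the formal plus charge, and a terminal oxygen O2 bearing the formal minus charge. C9 and O1 are joined by a double bond, O1 and O2 by a single one. The other partner, `O=C1CCC[CH:8]=[C:6]1Cl`, is a six-membered ring ketone with a ring double bond beside the carbonyl. C6 stands next to the ketone carbon and carries the chlorine; C8 is its partner in the double bond, carries one hydrogen and is tied through three methylene groups back to the ketone carbon.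

Now pair the ends. C9 goes to the chlorine-bearing C6, and O2 goes to C8. The three atoms of the carbonyl oxide span the two carbons of the ring double bond, and both new bonds arise in the same step. The result is `O=C1CCC[C@@H:8]2[O:2][O:1][CH2:9][C@:6]12Cl`, with a five-membered ring holding two neighbouring oxygens, fused to the six-membered ketone ring. Going round the new ring, the atoms are C6, C9, O1, O2, C8 and back to C6. The oxygen-oxygen bond stays in place, the formal charges are gone, the chlorine stays on its carbon and the ketone is untouched. C6 now carries four different groups: the chlorine, C9, C8 and the ketone carbon. C8 carries a hydrogen, O2, C6 and a methylene group, and both carbons are drawn as stereocentres in the product. The transition state for this pairing is the exo one.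

Each number in a solvent rests on single points at the gas-phase geometries, in electronic energy at B3LYP-D3(BJ)/def2-SVP, and is set against the gas phase; the barrier is counted from the complex of the two partners; up to 0.5 kcal/mol counts as about the same. The calculation gives the exo transition state a barrier of 4.9 kcal/mol in the gas phase. In the conductor-like model acetonitrile lowers the barrier by 1.1 kcal/mol and toluene lowers it by 0.6 kcal/mol. In SMD acetonitrile lowers the barrier by 1.8 kcal/mol and toluene lowers it by 1.0 kcal/mol. Between the conductor-like model and SMD the barrier differs most for acetonitrile: by 0.7 kcal/mol, SMD's being the lower. Charges are IAO charges. The labelled atoms are C9, O1 and O2 of the carbonyl oxide and C6 and C8 of the ring double bond, and at them C9-C6 and O2-C8 form while C9-O1 and C6-C8 drop to single bonds. Signs aside, the labelled atoms bear 0.12 e less charge at the transition state than at the reactant end of the path. Take 100 steps computed alike whose labelled atoms bear over 0.10 e less charge, signs aside, at the transition state: acetonitrile in the conductor-like model lowers the barrier in 31 of them, leaves it about the same in 36 and raises it in 33; this step is among the 31 with the lower barrier; in SMD acetonitrile lowers this step's barrier.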